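On the drawing, `CC[C:1]1=[CH:3][CH:5]=[CH:6]C1.N#C[C:7]#[CH:2]>>CC[C@:1]12C[C@H:6]([CH:5]=[CH:3]1)[CH:2]=[C:7]2C#N`, an ethyl group sits on C1 of the ring and a cyano group on C7 of the alkyne. The ring molecule is a cyclopentadiene: five carbons, double bonds at C1-C3 and C5-C6, and a methylene group linking C1 and C6. C3, C5 and C6 each carry one hydrogen and no other group. The partner is cyanoacetylene, a triple bond C7-C2 with one hydrogen on C2. The alkyne adds across the diene ends: C1-C7 forms and C6-C2 forms, and a new six-membered ring of C1, C3, C5, C6, C2 and C7 closes. No bond breaks. Inside that ring C3-C5 rises to a double bond, C1-C3 and C5-C6 each drop to a single bond, and C7-C2 drops from a triple to a double bond. In the product C1 bears four carbons, the ethyl group among them, C6 and C2 each bear one hydrogen, and C7 bears the cyano group.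

Of this reaction's class 36 reactions are computed by us and summarised on a card (the numbers of one class's reactions, counted together); each is, as drawn, a Diels-Alder reaction with an alkyne as the dienophile; all of them pair cyanoacetylene or dicyanoacetylene with a cyclopentadiene or a furan that bears one group, or with a 1,3-butadiene that bears one or two groups; each holds 10 to 11 non-hydrogen atoms in all. Measured from the separated molecules, every barrier here is an electronic energy at ωB97M-V/def2-TZVP//B3LYP-D3(BJ)/def2-SVP in the gas phase. From 15.7 kcal/mol to 22.2 kcal/mol run the middle eight tenths of the card's barriers; the median of all is 17.5 kcal/mol. The card checks itself: one member is left out and estimated by the median of the rest, and so each in turn; the mean miss is 2.0 kcal/mol, and 64% of the members are met within two kcal/mol. For this reaction, left out of the count, the card says 17.5 kcal/mol. Calculated, this reaction's barrier is 16.0 kcal/mol. The range of eight in ten of the card's barriers has this one inside it. Estimate and calculation lie 1.5 kcal/mol apart, the estimate too high; on the mean the card errs by 2.0 kcal/mol, so this miss is the smaller. Of the two forming bonds the card counts, in each reaction, the shorter and the longer; at the saddle point, for the shorter forming bond (C6-C2 here) the card's middle eight tenths run from 1.97 Å to 2.21 Å, the card's estimate is 2.07 Å, the calculated length 1.96 Å; for the longer forming bond (C1-C7 here) the card's middle eight tenths run from 2.37 Å to 2.76 Å, the card's estimate is 2.50 Å, the calculated length 2.89 Å.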